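Question: how high is the barrier of the step `CO[C:4]1=[CH:7][CH:8]=[CH:3]C1.COC(=O)C[CH:6]=[O:5]>>COC(=O)C[C@H:6]1[C@H:3]2C[C@:4](OC)([CH:7]=[CH:8]2)[O:5]1`, and how does the figure vary with the kind of energy and the level of theory?

In the first molecule, C4 carries the methoxy group and is double-bonded to C7, C3 is double-bonded to C8, and a methylene group links C3 to C4 in a five-membered ring. In the second molecule, the aldehyde carbon C6 carries a methylene group that leads to the ester group, and O5 is its carbonyl oxygen. As drawn, from left to right, this step is a hetero-Diels-Alder reaction of a diene with a heterodienophile. C3-C6 and C4-O5 form. C6-O5, C3-C8 and C7-C4 each drop to a single bond, and C8-C7 rises to a double bond. The transition state is exo, with the reacting atoms in a ring of six atoms.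

The forecaster reasoned that a carbonyl partner without a Lewis acid would face a higher barrier than an olefin, since its carbon-oxygen pi bond would be a worse partner. It expected the methoxy group on C4 to make C3 the nucleophilic end of the diene. The forecaster argued that the ester group should make C6 more electrophilic by induction and that this substitution should offset part of the higher barrier. The forecaster judged that turning two pi bonds into two sigma bonds should release energy, though less than in an all-carbon cycloaddition. It expected the bicyclic product to give back part of that gain. It expected a further gain from the two oxygens on C4.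

The setting, unless another is named: electronic energy, ωB97M-V/def2-TZVP//B3LYP-D3(BJ)/def2-SVP, the gas phase, with a barrier measured from the separated molecules. The calculation finds a barrier that comes to 13.3 kcal/mol in electronic energy above the separated molecules at ωB97M-V/def2-TZVP//B3LYP-D3(BJ)/def2-SVP in the gas phase. The blind forecast of 20.0 kcal/mol for the barrier in electronic energy above the separated molecules at ωB97M-V/def2-TZVP//B3LYP-D3(BJ)/def2-SVP in the gas phase came out 6.7 kcal/mol too high.

Zero-point energy brings a barrier that comes to 15.7 kcal/mol in electronic energy with zero-point energy above the separated molecules at ωB97M-V/def2-TZVP//B3LYP-D3(BJ)/def2-SVP in the gas phase. Enthalpy gives a barrier that comes to 14.8 kcal/mol in enthalpy above the separated molecules at ωB97M-V/def2-TZVP//B3LYP-D3(BJ)/def2-SVP in the gas phase. The free energy of activation is the difference in free energy between the transition state and its starting point. The saddle point then stands at a barrier that comes to 30.0 kcal/mol in free energy (harmonic, 1 atm) above the separated molecules at ωB97M-V/def2-TZVP//B3LYP-D3(BJ)/def2-SVP in the gas phase. The other standard state yields a barrier that comes to 28.1 kcal/mol in free energy (harmonic, 1 M) above the separated molecules at ωB97M-V/def2-TZVP//B3LYP-D3(BJ)/def2-SVP in the gas phase. Low modes treated after Grimme yield a barrier that comes to 30.3 kcal/mol in free energy (low modes after Grimme, 1 atm) above the separated molecules at ωB97M-V/def2-TZVP//B3LYP-D3(BJ)/def2-SVP in the gas phase. Their counterpart in the other standard state is a barrier that comes to 28.4 kcal/mol in free energy (low modes after Grimme, 1 M) above the separated molecules at ωB97M-V/def2-TZVP//B3LYP-D3(BJ)/def2-SVP in the gas phase.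

The same geometries then go to other levels: with the saddle point and the minima on both sides kept as optimised at B3LYP-D3(BJ)/def2-SVP, the barrier in electronic energy above the separated molecules in the gas phase comes to 8.0 kcal/mol at B3LYP-D3(BJ)/def2-SVP, 5.9 kcal/mol at PBE0-D3(BJ)/def2-SVP, 10.9 kcal/mol at ωB97X-D/def2-SVP, 15.7 kcal/mol at ωB97X-D/def2-TZVP and 13.3 kcal/mol at ωB97M-V/def2-TZVP. For the first of the others, with B3LYP-D3(BJ)/def2-SVP as the reference, PBE0-D3(BJ)/def2-SVP//B3LYP-D3(BJ)/def2-SVP gives a barrier, counted from the separated molecules, that is 2.1 kcal/mol lower, in electronic energy in the gas phase. Next, with B3LYP-D3(BJ)/def2-SVP as the reference, ωB97X-D/def2-SVP//B3LYP-D3(BJ)/def2-SVP gives a barrier, counted from the separated molecules, that is 2.9 kcal/mol higher, in electronic energy in the gas phase. At the end of the series, with B3LYP-D3(BJ)/def2-SVP as the reference, ωB97X-D/def2-TZVP//B3LYP-D3(BJ)/def2-SVP gives a barrier, counted from the separated molecules, that is 7.7 kcal/mol higher, in electronic energy in the gas phase.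

The path ends in a reaction energy that comes to -12.8 kcal/mol in electronic energy between the minima at the two ends of the path at ωB97M-V/def2-TZVP//B3LYP-D3(BJ)/def2-SVP in the gas phase. The same path shows a reaction energy that comes to -6.1 kcal/mol in electronic energy between the minima at the two ends of the path at B3LYP-D3(BJ)/def2-SVP in the gas phase. The separate molecules show a reaction energy that comes to -15.6 kcal/mol in electronic energy between the separate, relaxed molecules of the two sides at ωB97M-V/def2-TZVP//B3LYP-D3(BJ)/def2-SVP in the gas phase. The blind forecast of -13.0 kcal/mol for the reaction energy in electronic energy between the separate, relaxed molecules of the two sides at ωB97M-V/def2-TZVP//B3LYP-D3(BJ)/def2-SVP in the gas phase came out 2.6 kcal/mol too high.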